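Question: what happens to the atoms in `C/[N:6]=[N+:1](/C)[O-:5].CO[C:3]#[CH:8]>>CO[C:3]1=[CH:8][O:5][N:1](C)[N:6]1C`, and how high is the barrier of this step?

The ring in which the bonds change holds five atoms at the saddle point: N6, N1 and O5 from one reactant, C8 and C3 from the other, closed by the two new contacts of N6 to C3 and of O5 to C8. The reactant `C/[N:6]=[N+:1](/C)[O-:5]` supplies the three-atom chain. N6 carries a methyl group and is drawn with a double bond to N1. N1 carries another methyl group and the oxygen O5; it bears the formal positive charge, and O5 bears the formal negative one. The other reactant, `[CH:8]#[C:3]OC`, supplies the two-atom unit: C3 carries the methoxy group, C8 carries one hydrogen, and a triple bond joins the two carbons.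

The ends of the chain are N6 and O5, and each must bond to one carbon of the triple bond. The drawn product `CO[C:3]1=[CH:8][O:5][N:1](C)[N:6]1C` tells which goes where: N6 sits on C3, the methoxy carbon, and O5 sits on C8, the carbon with the hydrogen. So N6-C3 and O5-C8 form in the same step. In the product N6 holds its methyl group, N1 and C3, all by single bonds, so N6-N1 drops to a single bond. C3 is joined to the methoxy oxygen, to N6 and to C8, and C8 is joined to C3, to O5 and to its hydrogen, so C3-C8 drops to a double bond. N1 holds its methyl group, N6 and O5, and the product is drawn with no formal charge on any atom. The product is one five-membered ring of C3, C8, O5, N1 and N6, with a methyl group on each nitrogen. The methoxy group stays outside that ring, and every atom of both reactants is kept.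

Energies are electronic, at B3LYP-D3(BJ)/def2-SVP; the barrier is counted from the complex of the two partners; each number in a solvent rests on single points at the gas-phase geometries and is set against the gas phase; 0.5 kcal/mol or less counts as about the same. For this ring closure the calculation finds a barrier of 29.6 kcal/mol in the gas phase. The conductor-like model raises the barrier by 2.1 kcal/mol in acetonitrile and raises it by 1.1 kcal/mol in toluene. SMD raises the barrier by 1.7 kcal/mol in acetonitrile and raises it by 0.7 kcal/mol in toluene. The conductor-like model and SMD lie within 0.5 kcal/mol of each other in the barrier, for each solvent. The charges are IAO charges. The labelled atoms are N1, N6 and O5 of the three-atom chain and C3 and C8 of the triple bond; at them N6-C3 and O5-C8 form, N6-N1 drops to a single bond and C3-C8 drops to a double bond, while N1-O5 is drawn single throughout. At the transition state the labelled atoms bear 0.42 e less charge, signs aside, than at the reactant end of the path. Take 100 steps computed alike whose labelled atoms bear over 0.10 e less charge, signs aside, at the transition state: acetonitrile in the conductor-like model lowers the barrier in 31 of them, leaves it about the same in 36 and raises it in 33; this step is among the 33 with the higher barrier; in SMD acetonitrile raises this step's barrier.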